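A: Take the structures first: `C/[C:4]([CH3:6])=[S+:9]/[C-:8](C#N)C#N>>C[C:4](=[CH2:6])[S:9][CH:8](C#N)C#N`. C4 carries two methyl groups, one of them C6, and is double-bonded to S9, which bears the formal positive charge. C8 bears the formal negative charge and two cyano groups, and it is joined to S9.

B: Which atoms does the hydrogen connect at each end?

A: H6 starts on C6 and ends on C8. The chain from C6 through C4 and S9 to C8 holds four atoms. H6-C6 breaks and H6-C8 forms. C6-C4 rises to a double bond, and C4-S9 drops to a single bond.

As drawn, from left to right, this step is a 1,4-shift of a hydrogen in a thiocarbonyl ylide, from an alkyl group on one ylide carbon to the other ylide carbon, giving a vinyl sulfide.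

B: Where was the geometry found?

A: The saddle point and the minima on both sides were optimised at B3LYP-D3(BJ)/def2-SVP. Every other level here is a single point on those geometries.

B: Then two questions stand open. How far does the barrier for moving H6 differ from level to level? And what becomes of the reaction energy?

A: The convention comes first. Barriers are counted from the reactant at its lowest located minimum; unless something else is named they are given in electronic energy, in the gas phase, at B3LYP-D3(BJ)/def2-SVP.

B: Take M06-2X/6-31G(d). What does going there do?

A: In electronic energy in the gas phase, the change from B3LYP-D3(BJ)/def2-SVP to M06-2X/6-31G(d)//B3LYP-D3(BJ)/def2-SVP moves the barrier, counted from the reactant at its lowest located minimum, by 0.4 kcal/mol, which counts as about the same.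

B: And M06-2X/6-311+G(d,p)?

A: In electronic energy in the gas phase, the change from B3LYP-D3(BJ)/def2-SVP to M06-2X/6-311+G(d,p)//B3LYP-D3(BJ)/def2-SVP moves the barrier, counted from the reactant at its lowest located minimum, by 0.7 kcal/mol, which counts as about the same.

B: The remaining level is ωB97M-V/def2-TZVP.

A: In electronic energy in the gas phase, the change from B3LYP-D3(BJ)/def2-SVP to ωB97M-V/def2-TZVP//B3LYP-D3(BJ)/def2-SVP moves the barrier, counted from the reactant at its lowest located minimum, by 0.4 kcal/mol, which counts as about the same.

B: Now the barriers themselves, in the same order of levels. What do the shifts start from?

A: They start from a 22.0 kcal/mol barrier in electronic energy above the reactant at its lowest located minimum at B3LYP-D3(BJ)/def2-SVP in the gas phase. The first single point brings a 21.6 kcal/mol barrier in electronic energy above the reactant at its lowest located minimum at M06-2X/6-31G(d)//B3LYP-D3(BJ)/def2-SVP in the gas phase. Next comes a 21.3 kcal/mol barrier in electronic energy above the reactant at its lowest located minimum at M06-2X/6-311+G(d,p)//B3LYP-D3(BJ)/def2-SVP in the gas phase. The remaining single point gives a 22.4 kcal/mol barrier in electronic energy above the reactant at its lowest located minimum at ωB97M-V/def2-TZVP//B3LYP-D3(BJ)/def2-SVP in the gas phase.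

B: That leaves the second question, the energy between the ylide drawn on the left and the vinyl sulfide drawn on the right. What stands there, level by level?

A: The level of the geometry has a reaction energy of -12.3 kcal/mol in electronic energy between the separate, relaxed molecules of the two sides at B3LYP-D3(BJ)/def2-SVP in the gas phase. The first single point brings a reaction energy of -18.7 kcal/mol in electronic energy between the separate, relaxed molecules of the two sides at M06-2X/6-31G(d)//B3LYP-D3(BJ)/def2-SVP in the gas phase. Next comes a reaction energy of -18.3 kcal/mol in electronic energy between the separate, relaxed molecules of the two sides at M06-2X/6-311+G(d,p)//B3LYP-D3(BJ)/def2-SVP in the gas phase. The remaining single point gives a reaction energy of -16.3 kcal/mol in electronic energy between the separate, relaxed molecules of the two sides at ωB97M-V/def2-TZVP//B3LYP-D3(BJ)/def2-SVP in the gas phase.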